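Two bonds have to be made in the step `CS(=O)(=O)[N:8]=[N+:7]=[N-:3].COC(OC)[C:6]#[CH:2]>>COC(OC)[c:6]1[n:3][n:7][n:8](S(C)(=O)=O)[cH:2]1`: N8-C2 and N3-C6. In the azide `CS(=O)(=O)[N:8]=[N+:7]=[N-:3]`, N8 carries the methanesulfonyl group, N7 is the central nitrogen and N3 the terminal one. In the alkyne `[CH:2]#[C:6]C(OC)OC`, C2 is the end carbon with its hydrogen, C6 bears the dimethoxymethyl group, and a triple bond joins the two. N8-C2 links the nitrogen with the methanesulfonyl group to the carbon with the hydrogen, and N3-C6 links the terminal nitrogen to the carbon with the dimethoxymethyl group. The drawn product `COC(OC)c1cn(S(C)(=O)=O)nn1` holds a five-membered ring of three nitrogens and two carbons, with the methanesulfonyl group on a ring nitrogen and the dimethoxymethyl group on a ring carbon. The step drawn here, read from left to right, is a 1,3-dipolar cycloaddition of an azide to an alkyne.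

The path of this step passes one saddle point, yet its barrier can be quoted as several numbers. How high is it? From which starting point is it counted? What happens to the number when the same structures are taken to another level of theory, and when a solvent model enters? Energies are given in electronic energy at ωB97M-V/def2-TZVP//B3LYP-D3(BJ)/def2-SVP in the gas phase and a barrier is counted from the separated molecules, unless something else is named. The calculation finds a barrier of 18.5 kcal/mol at ωB97M-V/def2-TZVP//B3LYP-D3(BJ)/def2-SVP in the gas phase, in electronic energy, above the separated molecules.

The two partners also form a complex, a minimum at the reactant end of the path, and that minimum is a second starting point. From this second zero the saddle point carries a barrier of 23.9 kcal/mol at ωB97M-V/def2-TZVP//B3LYP-D3(BJ)/def2-SVP in the gas phase, in electronic energy, above the complex of the two partners. How far apart do the two zeros lie? Counted from the complex of the two partners the barrier in electronic energy at B3LYP-D3(BJ)/def2-SVP in the gas phase is 8.2 kcal/mol higher than counted from the separated molecules. Keep basis-set superposition in mind: with a double-zeta basis, partners that sit close use each other's basis functions, so the complex and the saddle point both come out a few kcal/mol too low relative to the separated molecules.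

The next question concerns the level of theory, with the geometries held fixed. One set of structures, the saddle point and the minima on both sides as optimised at B3LYP-D3(BJ)/def2-SVP, gives a barrier in electronic energy above the separated molecules in the gas phase of 12.7 kcal/mol at B3LYP-D3(BJ)/def2-SVP, 11.5 kcal/mol at B3LYP-D3(BJ)/6-31G(d), 17.1 kcal/mol at ωB97X-D/def2-SVP, 21.1 kcal/mol at ωB97X-D/def2-TZVP and 18.5 kcal/mol at ωB97M-V/def2-TZVP. Each of these values also has a shift against the level of the geometry. Taking the levels in turn, with B3LYP-D3(BJ)/def2-SVP as the reference, B3LYP-D3(BJ)/6-31G(d)//B3LYP-D3(BJ)/def2-SVP gives a barrier, counted from the separated molecules, that is 1.2 kcal/mol lower, in electronic energy in the gas phase. Next, with B3LYP-D3(BJ)/def2-SVP as the reference, ωB97X-D/def2-SVP//B3LYP-D3(BJ)/def2-SVP gives a barrier, counted from the separated molecules, that is 4.4 kcal/mol higher, in electronic energy in the gas phase. In the third comparison, with B3LYP-D3(BJ)/def2-SVP as the reference, ωB97X-D/def2-TZVP//B3LYP-D3(BJ)/def2-SVP gives a barrier, counted from the separated molecules, that is 8.4 kcal/mol higher, in electronic energy in the gas phase.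

What remains is the medium, where two solvents each meet two continuum models. For the polar nitrile solvent, at B3LYP-D3(BJ)/def2-SVP, in electronic energy, a conductor-like polarizable continuum model of acetonitrile in place of the gas phase raises the barrier, counted from the separated molecules, by 2.6 kcal/mol, while at B3LYP-D3(BJ)/def2-SVP, in electronic energy, the SMD (solvation model based on density) continuum model of acetonitrile in place of the gas phase raises the barrier, counted from the separated molecules, by 1.3 kcal/mol. With the other solvent, at B3LYP-D3(BJ)/def2-SVP, in electronic energy, a conductor-like polarizable continuum model of toluene in place of the gas phase raises the barrier, counted from the separated molecules, by 1.5 kcal/mol, while at B3LYP-D3(BJ)/def2-SVP, in electronic energy, the SMD (solvation model based on density) continuum model of toluene in place of the gas phase moves the barrier, counted from the separated molecules, by 0.1 kcal/mol: the two values count as about the same.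

Where does the step lead? The step has a reaction energy of -60.8 kcal/mol at B3LYP-D3(BJ)/def2-SVP in the gas phase, in electronic energy, between the minima at the two ends of the path. It also has a reaction energy of -61.8 kcal/mol at ωB97M-V/def2-TZVP//B3LYP-D3(BJ)/def2-SVP in the gas phase, in electronic energy, between the minima at the two ends of the path.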